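Two methyl ester groups sit close to the reacting atoms in this step, one directly on the diazo carbon and one a methylene away from the alkene: `COC(=O)C[C:4](=[CH2:3])[C:1](C(=O)OC)=[N+:2]=[N-:8]>>COC(=O)C[C:4]1=[C:1](C(=O)OC)[N:2]=[N:8][CH2:3]1`. As drawn, from left to right, this step is a 1,5-electrocyclisation of a vinyldiazo compound to a 3H-pyrazole. On the left is an open chain. C1 is the diazo carbon, N2 is the diazo nitrogen drawn with the plus charge, and N8 is the end nitrogen drawn with the minus charge. C1 is bonded to C4, the substituted carbon of the alkene, and C3 is that alkene's bare methylene end. The ester on C1 is attached with no spacer. C4 carries the side arm, a methylene bearing the second ester. On the right is again a single molecule, now a five-membered ring with two double bonds in it and no formal charges. The one new bond is C3-N8: the end nitrogen of the diazo unit closes onto the methylene end of the alkene. No bond is drawn as broken outright. C3-C4 drops to a single bond, and C4-C1 rises to a double bond. The carbon-nitrogen link at the diazo carbon is drawn double on the left and single on the right. Both ester-bearing substituents now sit on the new ring double bond, the ester on C1 and the side arm on C4. Energies, geometries and harmonic frequencies alike come from B3LYP-D3(BJ)/def2-SVP, gas phase; in this class one molecule becomes another; for both reaction energies the reactant side's energy is taken off the product side's: a difference between the reactant and the product, each at its lowest located minimum; each species counts as an ideal gas at 1 atm, 298.15 K. This step's reaction energy: -3.5 kcal/mol in electronic energy, -2.6 kcal/mol in free energy; the correction is +0.9 kcal/mol. The entropy term alone comes to +0.6 kcal/mol: as many molecules leave as entered, and what changes is mostly vibration; beside the entropy term stands +0.3 kcal/mol of zero-point energy and thermal enthalpy. Whatever the class, over 14,077 computed steps in which one molecule becomes another, the largest with 26 non-hydrogen atoms, around a median of 0.0 kcal/mol, four in five of the corrections lie from -1.7 kcal/mol to +2.8 kcal/mol; so a step of no known class is estimated by its electronic reaction energy unchanged, with 2.8 kcal/mol as the margin. Set apart as this class, 97 counted steps show a median correction of +1.8 kcal/mol, with +1.0 kcal/mol to +2.4 kcal/mol for four in five; the step told here stands under that range. The class's rule gives a further step's reaction energy in free energy as its electronic reaction energy plus 1.8 kcal/mol, give or take 0.8 kcal/mol (how far that range reaches from its median); the two margins come from how far the corrections scatter; the error of the level itself is in neither. On this step the coarser rule adds nothing: -3.5 kcal/mol against -2.6 kcal/mol computed, 0.9 kcal/mol apart, inside the coarser rule's margin of 2.8 kcal/mol. By the class's rule the estimate is -3.5 kcal/mol plus 1.8 kcal/mol, or -1.7 kcal/mol: a gap of 0.9 kcal/mol to the computed -2.6 kcal/mol, outside that rule's margin of 0.8 kcal/mol; of the two rules neither lands nearer.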